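Can you walk me through `CC(C)/[CH:3]=[S+:4]/[O-:8].C[C:6](C1CC1)=[CH2:5]>>CC(C)[C@H:3]1[S:4][O:8][C@:6](C)(C2CC2)[CH2:5]1`: which bonds change, and how high is the barrier?

Start with the bonds. Two new bonds have to be made, C3-C5 and O8-C6, and no bond breaks outright. C3-S4 drops to a single bond, and C5-C6 drops to a single bond. S4-O8 is drawn single on both sides of the arrow.

Now take the partners one at a time. In `CC(C)/[CH:3]=[S+:4]/[O-:8]` there is a chain of three atoms: C3, S4 and O8. C3 carries an isopropyl group and one hydrogen and is double-bonded to S4. S4 bears a formal plus charge and O8 a formal minus charge. The two ends of that chain are C3 and O8, with S4 in the middle. The other partner, `C[C:6](C1CC1)=[CH2:5]`, is an alkene. C5 is a methylene end, and C6 carries a methyl group and a cyclopropyl ring.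

Next, connect the ends. C3 bonds to C5, and O8 bonds to C6. The chain of three and the two alkene carbons thereby close into the five-membered ring of the product, `CC(C)[C@H:3]1[S:4][O:8][C@:6](C)(C2CC2)[CH2:5]1`. Read round it and you pass S4, O8, C6, C5 and C3, and then you are back at S4. The product is neutral as drawn, with no formal charge on S4 or O8. C3 keeps its isopropyl group and its hydrogen, and C6 keeps its methyl group and its cyclopropyl ring. Both of these carbons are stereocentres in the product as drawn.

At the saddle point of this step, the reacting atoms form a ring of five atoms, and the transition state is endo. That leaves your second question: how high is the pass on the way to that ring?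

Energies are electronic, at B3LYP-D3(BJ)/def2-SVP; the barrier is counted from the complex of the two partners; each number in a solvent rests on single points at the gas-phase geometries and is set against the gas phase; 0.5 kcal/mol or less counts as about the same.

For this step the calculation finds a barrier of 14.6 kcal/mol in the gas phase.

The saddle point in question is the one that joins C3 to C5 and O8 to C6.

The conductor-like model lowers the barrier by 0.6 kcal/mol in acetonitrile and lowers it by 0.3 kcal/mol in toluene: the second counts as about the same as in the gas phase.

SMD lowers the barrier by 0.8 kcal/mol in acetonitrile and lowers it by 0.4 kcal/mol in toluene: the second counts as about the same as in the gas phase.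

For each solvent the two continuum models, the conductor-like one and SMD, give barriers within 0.5 kcal/mol of each other.

Charges are IAO charges.

The labelled atoms are C3, S4 and O8 of the three-atom chain and C5 and C6 of the alkene, and at them C3-C5 and O8-C6 form, C3-S4 and C5-C6 drop to single bonds, while S4-O8 is drawn single on both sides.

The labelled atoms bear 0.31 e less charge, whatever its sign, at the transition state than at the reactant end of the path.

In every 100 steps computed alike whose labelled atoms bear over 0.10 e less charge, signs aside, at the transition state, acetonitrile in the conductor-like model lowers the barrier in 31, raises it in 33 and leaves it about the same in 36: this step belongs to the 31 with the lower barrier; in SMD acetonitrile lowers this step's barrier.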